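In `C[c:6]1[n:11][n:9][cH:8][n:5][n:1]1.CC/[CH:7]=[CH:10]/C=O>>CC[C@H:7]1[C@H:8]2[N:9]=[N:11][C@:6](C)([N:1]=[N:5]2)[C@@H:10]1C=O` the bonds that have to be made are C6-C10 and C8-C7, both between carbon atoms, and no bond has to be broken outright. The partner on the left is a six-membered ring of four nitrogen atoms and two carbon atoms; going round it, the atoms run C6, N11, N9, C8, N5, N1. C6 bears a methyl group and C8 bears a hydrogen atom. These two carbon atoms stand opposite each other in the ring, and the nitrogen atoms between them lie in two adjacent pairs, N1 with N5 and N9 with N11. The other partner is an open chain with one carbon-carbon double bond, C10-C7, drawn with the ethyl group on C7 and the formyl group on C10 trans to each other. The labels give the pairing: C6, the ring carbon with the methyl group, is joined to C10, the chain carbon with the formyl group, and C8 is joined to C7, the chain carbon with the ethyl group. Both new bonds reach the ring at opposite atoms, so the product is a bridged bicyclic structure with C6 and C8 as bridgeheads, linked by three bridges of two atoms each: N9 and N11, N1 and N5, C7 and C10. Every one of the six bonds of the ring changes in this step. C10-C7 drops to a single bond, and nothing leaves: the product holds every atom of both partners, and both nitrogen pairs stay in it. As drawn, the product has four stereocentres, C6, C7, C8 and C10. The step passes through a single saddle point, in which the carbonyl of the formyl group is s-trans to the reacting double bond beside it.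

Each number in a solvent rests on single points at the gas-phase geometries, in electronic energy at B3LYP-D3(BJ)/def2-SVP, and is set against the gas phase; the barrier is counted from the complex of the two partners; up to 0.5 kcal/mol counts as about the same. The calculation gives the step a barrier of 19.5 kcal/mol in the gas phase. With the conductor-like model, acetonitrile lowers the barrier by 0.7 kcal/mol; toluene lowers it by 0.4 kcal/mol: the second counts as about the same as in the gas phase. With SMD, acetonitrile raises the barrier by 0.2 kcal/mol; toluene raises it by 1.3 kcal/mol: the first counts as about the same as in the gas phase. For toluene SMD leaves the barrier 1.7 kcal/mol above the conductor-like model's, the larger of the two gaps between the models. The charges are IAO charges. The labelled atoms are the ring carbons C6 and C8, the ring nitrogens N1, N5, N9 and N11, and the chain carbons C7 and C10; at them C6-C10 and C8-C7 form, C10-C7, C6-N1, C6-N11, N5-C8 and N9-C8 each drop to a single bond, and N1-N5 and N11-N9 each rise to a double bond. The labelled atoms bear about as much charge, whatever its sign, at the transition state as at the reactant end of the path. Take 100 steps computed alike whose labelled atoms bear about as much charge, signs aside, at the transition state: acetonitrile in the conductor-like model lowers the barrier in 54 of them, leaves it about the same in 33 and raises it in 13; this step is among the 54 with the lower barrier; in SMD acetonitrile leaves this step's barrier about the same.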